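How far along its path does the saddle point of this step lie, and where does it stand among the steps of its class: `CC[N:4]=[N+:6]=[N-:2].CC/[CH:1]=[CH:9]/C=O>>CC[N:4]1[N:6]=[N:2][C@@H:9](C=O)[C@@H:1]1CC`?

Let us start with the bonds that have to be made and broken. Two bonds form, N4-C1 and N2-C9. None breaks outright as drawn: N4-N6 drops to a single bond, and C1-C9 drops to a single bond. N6-N2 is drawn as a double bond on both sides of the arrow. The two molecules on the left end up as one product. The step drawn here, read from left to right, is a 1,3-dipolar cycloaddition of an azide to an alkene.

Now take the molecules one at a time. The azide is `CC[N:4]=[N+:6]=[N-:2]`, ethyl azide, with a chain of three nitrogens: N4, N6 and N2. N4 carries the ethyl group. N6, in the middle, carries the formal positive charge. N2, at the open end of the chain, carries the formal negative charge and has no substituent.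

The alkene is `CC/[CH:1]=[CH:9]/C=O`, an aldehyde with five carbons in all. Its double bond C1-C9 is drawn trans. C1 bears an ethyl group and one hydrogen. C9 bears the aldehyde group and one hydrogen, and the aldehyde group is drawn unchanged on both sides of the arrow.

Next, connect the two. The substituted nitrogen N4 joins C1, the carbon with the ethyl group, and the open end N2 joins C9, the carbon with the aldehyde group. The product is `CC[N:4]1[N:6]=[N:2][C@@H:9](C=O)[C@@H:1]1CC`, a ring of five atoms, three nitrogens and two carbons, running N4, N6, N2, C9, C1 and back to N4.

Look at that ring atom by atom. N4 has three single bonds, to its ethyl group, to N6 and to C1. N6 and N2 are joined by the double bond, and N2 has a single bond to C9. The formal charges of the azide are gone, and the ring is drawn neutral. C1 and C9 are both stereocentres, each with its hydrogen. The two ethyl groups stand on neighbouring ring atoms, N4 and C1, and the aldehyde group stands on C9, next to N2.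

A bond's progress is the share made of its change in Wiberg bond order from end to end of the path; the energies, electronic, in the gas phase, at B3LYP-D3(BJ)/def2-SVP, count from the complex of the two partners. The step has a barrier of 14.9 kcal/mol and a reaction energy of -18.5 kcal/mol. At the saddle point N4-C1 measures 1.99 Å (bond order 0.42) and N2-C9 measures 2.32 Å (bond order 0.28). 36%: so far, on the mean, the two forming bonds have come at the saddle point; over 434 steps of the class, computed alike, the median is 35%, and the middle eight tenths run from 26% to 39%: this step lies inside that span. Of these steps the half with a reaction energy of -21.0 kcal/mol or under has its saddle points at a median of 34%, the other half at 37%: in this class the bonds have come less far at the saddle points of the more downhill steps; this step is of the less downhill half. Beside two other classes computed alike, from the most downhill on, each with its median reaction energy and the median of how far the bonds have come at its saddle points: a 1,3-dipolar cycloaddition of a nitrile imine to an alkene, 273 steps: -56.0 kcal/mol, 23%; this step's class, 434 steps: -21.0 kcal/mol, 35%; a 1,5-shift of an acyl group between the two oxygens of an enol ester of a 1,3-dicarbonyl compound, 73 steps: +0.3 kcal/mol, 50%. Eight of ten or more of the steps of this step's class keep within 9 points of its median; allow for as much on a next step of the class; less far the more downhill that next step is.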